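`COc1ccc([C:4]2=[C:9](C)[CH2:8][O:6][C:5](=O)[CH2:2]2)cc1`

On C4 sits an aryl ring with a methoxy group para to its point of attachment, and on C9 sits a methyl group. C8 and C2 are both methylene carbons. C8 stands next to C9 and is bonded to the ring oxygen O6, while C2 stands next to C4 and is bonded to the carbonyl carbon C5. The reactant, `COc1ccc([C:4]2=[C:9](C)[CH2:8][O:6][C:5](=O)[CH2:2]2)cc1`, is a cyclic ester. Its six-membered ring holds five carbons and one oxygen, and it contains one carbon-carbon double bond. Going round that ring from the aryl-bearing carbon, the atoms run C4, C9, C8, O6, C5, C2 and back to C4, and the ring double bond joins the two substituted carbons, C4 and C9. With labels on the reacting atoms the reactant is `COc1ccc([C:4]2=[C:9](C)[CH2:8][O:6][C:5](=O)[CH2:2]2)cc1`.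

The whole step, as drawn, is `COc1ccc([C:4]2=[C:9](C)[CH2:8][O:6][C:5](=O)[CH2:2]2)cc1>>COc1ccc([C:4]([C:9](C)=[CH2:8])=[CH2:2])cc1.O=[C:5]=[O:6]`. The one ring comes apart into two molecules. C2-C5 breaks and C8-O6 breaks. C2-C4 rises to a double bond, C9-C8 rises to a double bond and O6-C5 rises to a double bond, while C4-C9 drops to a single bond. The atoms C5 and O6 leave the ring as carbon dioxide, `O=[C:5]=[O:6]`, and C5 keeps its carbonyl oxygen. The four remaining ring atoms stay joined as a chain in the order C2, C4, C9, C8, and this chain is the carbon skeleton of the diene `[CH2:8]=[C:9](C)[C:4](=[CH2:2])c1ccc(OC)cc1`. In that diene C2 and C8 are the two methylene ends, and C4 and C9 are the two inner carbons. The methoxy-bearing aryl ring is still on C4 and the methyl group is still on C9. Neither group has a bond that changes in this step.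

A card of this reaction's class is counted over 38 reactions that we have computed ourselves, each with a path that joins its two ends; each is, as drawn, a retro-hetero-Diels-Alder loss of carbon dioxide from a 3,6-dihydro-2-pyranone to a diene; all of them start from a 3,6-dihydro-2-pyranone with groups at positions 4 and 5, and have an aryl or hetaryl group as their varied group. A barrier counts from the minimum at the reactant end of the path; all energies are electronic, at ωB97M-V/def2-TZVP//B3LYP-D3(BJ)/def2-SVP in the gas phase. Eight of ten barriers of the card lie between 43.0 kcal/mol and 48.5 kcal/mol; the median is 44.5 kcal/mol. As an estimate for a member left out, the median of the others has a mean absolute error of 1.7 kcal/mol; for 71% of the members it lies within two kcal/mol. This reaction's own estimate, made without it, is 44.6 kcal/mol. Computed for this reaction itself, the barrier is 42.7 kcal/mol. This barrier lies under the lower end of the span in which eight of ten of the card's barriers lie. At 1.9 kcal/mol too high, the estimate's miss is about as large as the card's mean error of 1.7 kcal/mol. At the saddle point, for C2-C5 eight of ten of the card's reactions have 1.70 Å to 1.78 Å, the card estimates 1.75 Å, and the calculation gives 1.69 Å; for C8-O6 eight of ten of the card's reactions have 2.17 Å to 2.25 Å, the card estimates 2.22 Å, and the calculation gives 2.28 Å. By how far its bonds have changed, this is a central transition state.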